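`O=[S@:9](C(F)F)[O:8][CH2:7][CH:5]=[CH2:6]`

Note to self: read the drawing before touching any energy. S9 carries a difluoromethyl group and a doubly bonded oxygen, and its third substituent is O8. O8 is bonded to the methylene carbon C7, then comes C5, which is double-bonded to the terminal methylene C6. Three atoms stand between the sulfur and the far end of the allyl chain.

The step as drawn: `O=[S@:9](C(F)F)[O:8][CH2:7][CH:5]=[CH2:6]>>O=[S@@:9](C(F)F)([CH2:6][CH:5]=[CH2:7])=[O:8]`

Compare both sides. C6-S9 is the new bond and C7-O8 breaks. O8-S9 rises to a double bond, C5-C7 rises to a double bond, and C6-C5 drops to a single bond. The sulfur ends up with two doubly bonded oxygens, the difluoromethyl group and C6. The step drawn here, read from left to right, is a [2,3] rearrangement of an allyl sulfinate to an allyl sulfone. At the saddle point the reacting atoms form a ring of five atoms: S9, O8, C7, C5 and C6.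

The saddle point and the minima on both sides were optimised at B3LYP-D3(BJ)/def2-SVP in the gas phase; every other level below is a single point on those structures. How high is the barrier at the geometry's own level, and what is the reaction energy? What does each other level give on the same structures, and by how much does its barrier differ from the reference?

Unless something else is named, an energy here is an electronic energy at B3LYP-D3(BJ)/def2-SVP in the gas phase and a barrier is counted from the reactant at its lowest located minimum. For this step the calculation gives a barrier that comes to 35.2 kcal/mol in electronic energy above the reactant at its lowest located minimum at B3LYP-D3(BJ)/def2-SVP in the gas phase. The other number to note down is a 5.2 kcal/mol reaction energy in electronic energy between the reactant and the product, each at its lowest located minimum at B3LYP-D3(BJ)/def2-SVP in the gas phase.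

Next I strip the dispersion term from the energy. This single point comes out with a barrier that comes to 35.9 kcal/mol in electronic energy above the reactant at its lowest located minimum at B3LYP/def2-SVP//B3LYP-D3(BJ)/def2-SVP in the gas phase. Its companion is a 5.8 kcal/mol reaction energy in electronic energy between the reactant and the product, each at its lowest located minimum at B3LYP/def2-SVP//B3LYP-D3(BJ)/def2-SVP in the gas phase. At B3LYP-D3(BJ)/def2-SVP, in electronic energy, the D3(BJ) dispersion term moves the barrier, counted from the reactant at its lowest located minimum, by 0.7 kcal/mol: the two values count as about the same.

Then a different functional, taken through three basis sets in turn. The opening single point of that series has a barrier that comes to 42.2 kcal/mol in electronic energy above the reactant at its lowest located minimum at M06-2X/6-31G(d)//B3LYP-D3(BJ)/def2-SVP in the gas phase. Alongside it I note a 3.0 kcal/mol reaction energy in electronic energy between the reactant and the product, each at its lowest located minimum at M06-2X/6-31G(d)//B3LYP-D3(BJ)/def2-SVP in the gas phase. With B3LYP-D3(BJ)/def2-SVP as the reference, M06-2X/6-31G(d)//B3LYP-D3(BJ)/def2-SVP gives a barrier, counted from the reactant at its lowest located minimum, that is 7.0 kcal/mol higher, in electronic energy in the gas phase.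

The second basis set brings a barrier that comes to 40.6 kcal/mol in electronic energy above the reactant at its lowest located minimum at M06-2X/6-311+G(d,p)//B3LYP-D3(BJ)/def2-SVP in the gas phase. Paired with that stands a 3.4 kcal/mol reaction energy in electronic energy between the reactant and the product, each at its lowest located minimum at M06-2X/6-311+G(d,p)//B3LYP-D3(BJ)/def2-SVP in the gas phase. With B3LYP-D3(BJ)/def2-SVP as the reference, M06-2X/6-311+G(d,p)//B3LYP-D3(BJ)/def2-SVP gives a barrier, counted from the reactant at its lowest located minimum, that is 5.4 kcal/mol higher, in electronic energy in the gas phase.

The third basis set brings a barrier that comes to 37.0 kcal/mol in electronic energy above the reactant at its lowest located minimum at M06-2X/def2-TZVP//B3LYP-D3(BJ)/def2-SVP in the gas phase. For the two ends of the step I write down a -7.1 kcal/mol reaction energy in electronic energy between the reactant and the product, each at its lowest located minimum at M06-2X/def2-TZVP//B3LYP-D3(BJ)/def2-SVP in the gas phase. With B3LYP-D3(BJ)/def2-SVP as the reference, M06-2X/def2-TZVP//B3LYP-D3(BJ)/def2-SVP gives a barrier, counted from the reactant at its lowest located minimum, that is 1.8 kcal/mol higher, in electronic energy in the gas phase.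

Last, one further functional on a single basis set. Here my notes have a barrier that comes to 35.2 kcal/mol in electronic energy above the reactant at its lowest located minimum at ωB97M-V/def2-TZVP//B3LYP-D3(BJ)/def2-SVP in the gas phase. Beside it goes a -9.4 kcal/mol reaction energy in electronic energy between the reactant and the product, each at its lowest located minimum at ωB97M-V/def2-TZVP//B3LYP-D3(BJ)/def2-SVP in the gas phase. From B3LYP-D3(BJ)/def2-SVP to ωB97M-V/def2-TZVP//B3LYP-D3(BJ)/def2-SVP the barrier, counted from the reactant at its lowest located minimum, moves by 0.0 kcal/mol: the two values count as about the same; both barriers are in electronic energy in the gas phase.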